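As drawn, the diene `[CH2:1]=[CH:7][C:8](=[CH2:4])Br` carries its bromine on the inner carbon C8, which is joined to the methylene end C4 and to C7; C7 in turn bears the second methylene end, C1. The aldehyde `CC(C)[CH:2]=[O:9]` has an isopropyl group on the carbonyl carbon C2, and O9 is the carbonyl oxygen. In the product `CC(C)[C@H:2]1[CH2:4][C:8](Br)=[CH:7][CH2:1][O:9]1` two new bonds close a six-membered ring: C4-C2 forms and C1-O9 forms. C8-C7 rises to a double bond, while C4-C8, C7-C1 and C2-O9 each drops to a single bond. The transition state is a ring of six reacting atoms, in the endo shape.

From the structures alone, the forecaster expected a costly climb. The forecaster reasoned that a carbonyl group without any activating acid should be a poor partner for this diene. It thought that the isopropyl group would weaken the aldehyde further, and that the bromine should change the diene's reactivity very little. For the reaction energy, the forecaster argued that a carbonyl pi bond would be costlier to give up than an alkene pi bond, so that the energy released should be limited.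

A convention is needed at this point: unless something else is named, an energy here is an electronic energy at ωB97M-V/def2-TZVP on geometries from B3LYP-D3(BJ)/def2-SVP in the gas phase, and a barrier is counted from the separated molecules. For this saddle point the calculation gives a barrier in electronic energy above the separated molecules at ωB97M-V/def2-TZVP//B3LYP-D3(BJ)/def2-SVP in the gas phase that comes to 24.9 kcal/mol. On the height of the climb, the blind forecast of 32.0 kcal/mol for the barrier in electronic energy above the separated molecules at ωB97M-V/def2-TZVP//B3LYP-D3(BJ)/def2-SVP in the gas phase lies 7.1 kcal/mol over the calculated value. The balance between the two sides is a reaction energy of -28.5 kcal/mol in electronic energy between the separate, relaxed molecules of the two sides at ωB97M-V/def2-TZVP//B3LYP-D3(BJ)/def2-SVP in the gas phase. The blind forecast of -19.0 kcal/mol for the reaction energy in electronic energy between the separate, relaxed molecules of the two sides at ωB97M-V/def2-TZVP//B3LYP-D3(BJ)/def2-SVP in the gas phase lies 9.5 kcal/mol over the calculated value.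

The same saddle point can be quoted at other levels on unchanged geometries: with the saddle point and the minima on both sides kept as optimised at B3LYP-D3(BJ)/def2-SVP, the barrier in electronic energy above the separated molecules in the gas phase comes to 19.5 kcal/mol at B3LYP-D3(BJ)/def2-SVP, 18.7 kcal/mol at B3LYP-D3(BJ)/6-31G(d), 24.7 kcal/mol at M06-2X/def2-TZVP, 26.0 kcal/mol at ωB97X-D/def2-TZVP and 24.9 kcal/mol at ωB97M-V/def2-TZVP. Against the geometry's own level, in electronic energy in the gas phase, the change from B3LYP-D3(BJ)/def2-SVP to M06-2X/def2-TZVP//B3LYP-D3(BJ)/def2-SVP raises the barrier, counted from the separated molecules, by 5.2 kcal/mol. Likewise, in electronic energy in the gas phase, the change from B3LYP-D3(BJ)/def2-SVP to ωB97X-D/def2-TZVP//B3LYP-D3(BJ)/def2-SVP raises the barrier, counted from the separated molecules, by 6.5 kcal/mol.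

The kind of energy is the other variable. As a first step, going from electronic energy to electronic energy with zero-point energy at B3LYP-D3(BJ)/def2-SVP in the gas phase raises the barrier, counted from the separated molecules, by 2.1 kcal/mol. Next, going from electronic energy to enthalpy at B3LYP-D3(BJ)/def2-SVP in the gas phase raises the barrier, counted from the separated molecules, by 1.1 kcal/mol. With the thermal and entropic terms included, one obtains a barrier in free energy (harmonic, 1 atm) above the separated molecules at ωB97M-V/def2-TZVP//B3LYP-D3(BJ)/def2-SVP in the gas phase that comes to 40.7 kcal/mol. Treating the low modes differently yields a barrier in free energy (low modes after Grimme, 1 atm) above the separated molecules at ωB97M-V/def2-TZVP//B3LYP-D3(BJ)/def2-SVP in the gas phase that comes to 41.2 kcal/mol. The standard state of a free energy fixes the concentration or pressure to which every species is referred, and for dissolved species the customary choice is a molar concentration in place of atmospheric pressure. Referred to that state, the harmonic treatment gives a barrier in free energy (harmonic, 1 M) above the separated molecules at ωB97M-V/def2-TZVP//B3LYP-D3(BJ)/def2-SVP in the gas phase that comes to 38.8 kcal/mol.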